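`CC[C:5](C)=[N+:9]=[N-:2].CS[CH:3]=[CH2:4]`

Start with the ring and take nothing on trust. Five atoms carry every change: C5, N9 and N2 of the diazo compound `CC[C:5](C)=[N+:9]=[N-:2]`, and C3 and C4 of the vinyl sulfide `CS[CH:3]=[CH2:4]`. C5 bears an ethyl and a methyl group and is drawn with a double bond to N9, which holds the formal positive charge. N2 is the terminal nitrogen and holds the formal negative charge. C3 carries the methylthio group, and C4 is the methylene end of the alkene.

The product `CC[C@:5]1(C)[N:9]=[N:2][CH2:4][C@H:3]1SC` tells what has to happen. C5-C3 forms, and N2-C4 forms. C5-N9 drops to a single bond, and C3-C4 drops to a single bond. The ring that results has a nitrogen-nitrogen double bond between two saturated carbons, and the methylthio group stands on the carbon next to the quaternary centre.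

The drawing settles the connectivity and nothing else. What remains open? How far apart do the ends of the two partners stand where the bond changes start, and what has the energy come to there? Where on the path does the top lie, and how high is it? Do the carbon-carbon and the nitrogen-carbon bond close as a pair or one by one? And where do the atoms stand at the product end?

Each of these needs a yardstick. For the bonds, by bond order is meant the Wiberg bond order in the IAO basis. For the energies, unless something else is named, an energy here is an electronic energy at B3LYP-D3(BJ)/def2-SVP in the gas phase, and a barrier is counted from the complex of the two partners.

Look at the two gaps that must close, carbon to carbon and nitrogen to carbon, at the reactant end of the path. In the calculation, at 2% of the stretch of the path in which the bonds change the electronic energy at B3LYP-D3(BJ)/def2-SVP in the gas phase is 7.8 kcal/mol above the complex of the two partners, with C5-C3 at 2.74 Å (bond order 0.05), N2-C4 at 2.63 Å (0.05).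

The next thing to know is the position of the top. According to the computed path, the transition state comes at 43% of the stretch of the path in which the bonds change. How are the two gaps placed there? The optimised saddle point shows that at 43% of the stretch of the path in which the bonds change the electronic energy at B3LYP-D3(BJ)/def2-SVP in the gas phase is 18.6 kcal/mol above the complex of the two partners, with C5-C3 at 2.28 Å (bond order 0.34), N2-C4 at 2.20 Å (0.34).

How high is that top, counted as a barrier? The path's own value is an 18.6 kcal/mol barrier in electronic energy above the complex of the two partners at B3LYP-D3(BJ)/def2-SVP in the gas phase. A sceptic asks for a second opinion on the same geometry, and it comes out as a 20.3 kcal/mol barrier in electronic energy above the complex of the two partners at ωB97M-V/def2-TZVP//B3LYP-D3(BJ)/def2-SVP in the gas phase.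

Now the question of sequence, which two single points cannot decide. What is needed is the whole course of both bond orders, and the calculation finds that along the path C5-C3 and N2-C4 change together.

What is left to check is the product end: the same two distances, now ring bonds, and the energy beside them. There, at 100% of the stretch of the path in which the bonds change the electronic energy at B3LYP-D3(BJ)/def2-SVP in the gas phase is 17.7 kcal/mol below the complex of the two partners, with C5-C3 at 1.67 Å (bond order 0.91), N2-C4 at 1.58 Å (0.94).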